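`C[C:3](=[CH2:2])[CH:1]=[O:8].C1[CH:5]=[CH:7]1`

The ring of atoms in which the bonds change has six members at the saddle point: C2, C3, C1, O8, C7, C5, and round to C2 again. That transition state is endo. As drawn, with the labels on the reacting atoms: `C[C:3](=[CH2:2])[CH:1]=[O:8].C1[CH:5]=[CH:7]1>>C[C:3]1=[CH:1][O:8][C@@H:7]2C[C@@H:5]2[CH2:2]1`. As drawn, from left to right, this step is a hetero-Diels-Alder reaction of a heterodiene with an alkene.

Now the partners. The heterodiene is methacrolein, `[CH2:2]=[C:3](C)[CH:1]=[O:8]`: four atoms in a row, C2, C3, C1, O8. C2 is a bare methylene end, double-bonded to C3; C3 is joined by a single bond to C1; C1 is the aldehyde carbon, double-bonded to O8. The alkene is cyclopropene, `[CH:7]1=[CH:5]C1`: C5 and C7 are the two carbons of the double bond, and a methylene group with no label closes the three-membered ring. Both partners are neutral, with no formal charge anywhere.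

What sits on the reacting atoms: C3 bears a methyl group, the one carbon substituent on the heterodiene. C1 bears a hydrogen, C2 two hydrogens. O8 carries nothing beyond C1. C5 and C7 bear one hydrogen each, and each is bonded to the unlabelled methylene group.

The bonds, then. Two new bonds form. C2-C5 forms between the methylene end and one alkene carbon; O8-C7 forms between the oxygen and the other alkene carbon. No bond breaks outright in the drawing. Four bonds change order instead. C3-C1 rises to a double bond. C2-C3 drops to a single bond, C1-O8 drops to a single bond, and C5-C7 drops to a single bond.

The product, `C[C:3]1=[CH:1][O:8][C@@H:7]2C[C@@H:5]2[CH2:2]1`, has a six-membered ring of one oxygen, O8, and five carbons, fused to a three-membered ring along C5-C7. Walking round the six-membered ring: O8 is bonded to C1, C1 is double-bonded to C3, C3 still bears its methyl group and is joined to the methylene C2, C2 to C5, C5 to C7, and C7 to O8. The aldehyde is gone: the oxygen is now bonded to two carbons, C1 of the new double bond and C7 of the three-membered ring. The unlabelled methylene group stays in the three-membered ring.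

Energies are electronic, at B3LYP-D3(BJ)/def2-SVP in the gas phase, counted from the complex of the two partners; how far a bond has come means the share made of its change in Wiberg bond order between the path's two ends. The barrier comes to 10.0 kcal/mol, the reaction energy to -53.3 kcal/mol. The saddle point has C2-C5 at 2.14 Å (bond order 0.37) and O8-C7 at 2.29 Å (bond order 0.21). On the mean the two forming bonds have come 28% of their way at the saddle point; the 165 steps of its class computed alike show a median of 35%, eight of ten between 28% and 42%: this step lies at the lower edge of that span, within a point of its end. Up to a reaction energy of -29.0 kcal/mol, their median, these steps make up the more downhill half, with saddle points at a median of 30%; the other half at 39%: in this class the bonds have come less far at the saddle points of the more downhill steps; this step is of the more downhill half. The 87 classes computed alike, cut in three by their median reaction energies: in the most downhill third (-107.9 kcal/mol to -31.5 kcal/mol) the classes' saddle points lie at a median of 27%, in the middle third at 39%, in the third at the uphill end (-9.5 kcal/mol to +39.7 kcal/mol) at 51%; this step's class, at -29.0 kcal/mol, is of the middle third; for related steps textbooks know this direction, the more downhill the earlier the saddle point, as the Hammond postulate. Of every 100 steps of this step's class 63 have the bond in C2-C5's place further along at the saddle point, 0 the one in O8-C7's place, and in 37 the two are level or no call can be made; in this step C2-C5 is the further along. A next step of this step's class has 7 points to allow for around the class's median: eight of ten or more of its steps keep within that; less far the more downhill that next step is.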